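Let's begin with what you can read off the drawing, before any calculation enters. Here is the step as drawn: `C[N+:9](=[CH2:8])[CH2-:6].CCC/[CH:5]=[CH:3]\C>>CCC[C@@H:5]1[CH2:6][N:9](C)[CH2:8][C@@H:3]1C`. The left partner is `[CH2:8]=[N+:9]([CH2-:6])C`. Its central atom, N9, carries a methyl group and a formal positive charge, and it has two neighbours besides: C8, a methylene end tied to N9 by a double bond, and C6, a methylene end with a formal negative charge. So you have two carbon ends with one nitrogen between them. The right partner is `C/[CH:3]=[CH:5]\CCC`. Its double bond joins C3 and C5. C3 carries a methyl group, C5 carries a propyl group, and each of them bears one hydrogen. As drawn, from left to right, this step is a 1,3-dipolar cycloaddition of an azomethine ylide to an alkene.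

Now look at the right-hand side, `CCC[C@@H:5]1[CH2:6][N:9](C)[CH2:8][C@@H:3]1C`. Two bonds form, C8-C3 and C6-C5. The ring they close has five atoms: C3, C5, C6, N9 and C8. In that ring N9 keeps its methyl group, C3 its methyl group and C5 its propyl group, and the formal charges are gone. C3-C5 drops to a single bond, and so does C8-N9. The transition state is endo, with the methyl group on C3 as the reference group.

From here on you need the calculation, so two conventions come next. Unless something else is named, an energy here is an electronic energy at B3LYP-D3(BJ)/def2-SVP in the gas phase and a barrier is counted from the complex of the two partners. By bond order is meant the Wiberg bond order in the IAO basis.

Now follow the path from the reactant end toward the product end. Watch two pairs of atoms, C8 with C3 and C6 with C5. 26% into the stretch of the path in which the bonds change, the electronic energy at B3LYP-D3(BJ)/def2-SVP in the gas phase stands at 3.8 kcal/mol above the complex of the two partners; C8-C3 is 2.59 Å long (bond order 0.17), C6-C5 is 2.58 Å long (0.17). Where does the transition state lie? The transition state is reached at 35% of the stretch of the path in which the bonds change. How high does it stand? The climb comes out as a 4.3 kcal/mol barrier in electronic energy above the complex of the two partners at B3LYP-D3(BJ)/def2-SVP in the gas phase. Beside it, the calculation has a 6.5 kcal/mol barrier in electronic energy above the complex of the two partners at ωB97M-V/def2-TZVP//B3LYP-D3(BJ)/def2-SVP in the gas phase. Is this transition state early or late? Early or late is judged here by the bond orders: on average the two forming bonds have come 25% of their way at the transition state (early under 40%, late over 60%), which makes it early; the place on the way, in per cent of the stretch, is a second measure. Along the path the bonds change in one stage. Do C8-C3 and C6-C5 change together or one after the other? Along the path C8-C3 and C6-C5 change together. And at the transition state itself, which of the two has come further? At the transition state, C8-C3 and C6-C5 are about equally far along. By which point of the stretch has each of them made half of its change? C8-C3 has made half of its change by 53% of the stretch of the path in which the bonds change, and C6-C5 has made half of its change by 53% of that stretch.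

Keep watching C8-C3 and C6-C5, the two bonds of the ring that are new. 97% into the stretch of the path in which the bonds change, the electronic energy at B3LYP-D3(BJ)/def2-SVP in the gas phase stands at 46.8 kcal/mol below the complex of the two partners; C8-C3 is 1.68 Å long (bond order 0.93), C6-C5 is 1.70 Å long (0.93). The point at 97% of that stretch is not the path's end: its energy stands 15.3 kcal/mol above the minimum at the product end of the path. Over the whole path the calculation gives a reaction energy of -62.1 kcal/mol in electronic energy between the minima at the two ends of the path at B3LYP-D3(BJ)/def2-SVP in the gas phase.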